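`Fc1c(F)c(F)c([C@@H:6]2[CH:2]=[CH:8][CH2:5]2)c(F)c1F>>Fc1c(F)c(F)c(/[CH:6]=[CH:2]/[CH:8]=[CH2:5])c(F)c1F`

`Oc1ccc([C@H:6]2[CH:2]=[CH:8][CH2:5]2)cc1>>Oc1ccc(/[CH:6]=[CH:2]/[CH:8]=[CH2:5])cc1`

The two reactions shown share their class: either one, taken from left to right as drawn, is an electrocyclic ring opening of a cyclobutene.

The pentafluorophenyl member and the 4-hydroxyphenyl member share the same four labelled carbons, C6, C2, C8 and C5, and the same change at them. On the left-hand side of each stands a four-membered carbon ring closed by C6-C2, C2-C8, C8-C5 and C6-C5, with the double bond drawn between C2 and C8. There, C5 is a ring methylene, and C6 is a ring carbon with one hydrogen and an aryl group. On the right-hand side of each stands an open chain running C6, C2, C8, C5, with C5 as its methylene end.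

The bond changes are told once for both members. C6-C5 breaks, and the four-membered ring is gone with it. C6-C2 rises to a double bond. C8-C5 rises to a double bond. C2-C8 drops to a single bond.

The one group that is changed is the aryl group on C6. In the pentafluorophenyl member it is a benzene ring with fluorine on each of the five carbons other than the one bonded to C6. In the 4-hydroxyphenyl member it is a benzene ring with a hydroxyl group on the carbon opposite the one bonded to C6. On both sides of each reaction, that ring is bonded directly to C6, an atom whose bonds change. The fluorine atoms and the hydroxyl group are bonded to the ring's carbons, at a remove from C6.

In the solvent model no structure is relaxed again: reactants and products stand as optimised in the gas phase; a difference of 1.0 kcal/mol or less is too close to call; above that, the lower reaction energy is the more negative or less positive one; either member's reaction energy is a difference between the reactant and the product, each at its lowest located minimum: right-hand side less left-hand side; the four reaction energies are electronic energies, computed at B3LYP-D3(BJ)/def2-SVP.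

For the reaction energy in the gas phase the calculation returns -17.0 kcal/mol for the pentafluorophenyl member and -17.6 kcal/mol for the 4-hydroxyphenyl member; the two differ by 0.6 kcal/mol: too close to call.

The pentafluorophenyl member has a reaction energy of -17.2 kcal/mol in a conductor-like polarizable continuum model of acetonitrile, the 4-hydroxyphenyl member one of -18.8 kcal/mol, so that the 4-hydroxyphenyl member lies 1.6 kcal/mol lower.

Run the 4-hydroxyphenyl member's reaction forwards and the pentafluorophenyl member's backwards, on paper: the energy of that exchange is the 4-hydroxyphenyl member's reaction energy less the pentafluorophenyl member's.

On going from the gas phase to the conductor-like model of acetonitrile the reaction energy of the pentafluorophenyl member shifts by -0.2 kcal/mol, the one of the 4-hydroxyphenyl member by -1.2 kcal/mol; the difference reads -0.6 kcal/mol in the gas phase and -1.6 kcal/mol in the conductor-like model of acetonitrile and so changes by 1.0 kcal/mol.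

From 120 reactions of this class 177 pairs were formed and counted: the median shift of a reaction energy is 0.6 kcal/mol in size, the median change of a difference 0.3 kcal/mol; eight in ten differences change by 0.7 kcal/mol or less; a lower member can be named in the gas phase in 114 pairs: in the conductor-like model of acetonitrile the same member is lower in 107, the other in none, and the call is too close in 7; the pairs counted for the class include this pair.

Given a further pair from this class, take the difference as it stands in the gas phase and use that value in the conductor-like model of acetonitrile: eight pairs out of ten stay within 0.7 kcal/mol; the ranking is kept in 107 of 114 ranked pairs; a difference changes by 0.3 kcal/mol in the median, a reaction energy on its own shifts by 0.6 kcal/mol: at least twice as much; agreement between the two settings is counted; the accuracy of the continuum model is a separate matter.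

Held against that rule, this pair's difference changes by 1.0 kcal/mol, outside the rule's 0.7 kcal/mol; in the gas phase no lower member can be named, while in the conductor-like model of acetonitrile the 4-hydroxyphenyl member lies lower.

How often such an estimate holds was counted on some computed cases of the class; for further cases it may hold less often.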